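`C/[N:6]=[N+:2](\C)[N-:1]C.C[C:3]#[C:8]Br`

Start with a ring of five reacting atoms at the saddle point, N6, N2, N1, C8 and C3, and keep your eye on it through this reaction: `C/[N:6]=[N+:2](\C)[N-:1]C.C[C:3]#[C:8]Br>>C[N:6]1[N:2](C)[N:1](C)[C:8](Br)=[C:3]1C`. The step drawn here, read from left to right, is a 1,3-dipolar cycloaddition of an azimine to an alkyne.

What do you have on the left? In `C/[N:6]=[N+:2](\C)[N-:1]C` three nitrogens stand in a chain, N6, N2 and N1, and each one carries a methyl group. N2 bears the formal positive charge, N1 the formal negative charge, and N6-N2 is drawn as a double bond. The other molecule, `C[C:3]#[C:8]Br`, has a triple bond C3-C8, with a methyl group on C3 and a bromine on C8. What must change to reach `C[C:3]1=[C:8](Br)[N:1](C)[N:2](C)[N:6]1C`? N6 and C3 have to join, and so do N1 and C8: N6-C3 forms, N1-C8 forms, two new bonds in all. N6-N2 drops to a single bond, and C3-C8 is drawn as a double bond on the right. The formal charges are gone from the drawing, and the bromine stays on C8.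

Where was the path found? The saddle point and the minima on both sides were optimised at B3LYP-D3(BJ)/def2-SVP, and every other level here is a single point on those geometries. That leaves two open questions. How high is the barrier at that level? And what do the other levels make of the same saddle point?

The level is B3LYP-D3(BJ)/def2-SVP in the gas phase and the energies are given in electronic energy, unless something else is named; a barrier is counted from the separated molecules. How high is the pass, then? The calculation gives a barrier in electronic energy above the separated molecules at B3LYP-D3(BJ)/def2-SVP in the gas phase that comes to 21.5 kcal/mol. Keep the name of the method and change the basis set, and you have a barrier in electronic energy above the separated molecules at B3LYP-D3(BJ)/def2-TZVP//B3LYP-D3(BJ)/def2-SVP in the gas phase that comes to 24.1 kcal/mol. Now take another functional with another basis set: there you read a barrier in electronic energy above the separated molecules at M06-2X/6-31G(d)//B3LYP-D3(BJ)/def2-SVP in the gas phase that comes to 23.3 kcal/mol. That leaves one level, and it brings a barrier in electronic energy above the separated molecules at ωB97M-V/def2-TZVP//B3LYP-D3(BJ)/def2-SVP in the gas phase that comes to 26.0 kcal/mol.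

Now the whole step, from the two molecules on the left to the ring on the right. You start from a reaction energy of -57.9 kcal/mol in electronic energy between the separate, relaxed molecules of the two sides at B3LYP-D3(BJ)/def2-SVP in the gas phase. The level with the other basis set has a reaction energy of -50.5 kcal/mol in electronic energy between the separate, relaxed molecules of the two sides at B3LYP-D3(BJ)/def2-TZVP//B3LYP-D3(BJ)/def2-SVP in the gas phase. Next in line stands a reaction energy of -62.0 kcal/mol in electronic energy between the separate, relaxed molecules of the two sides at M06-2X/6-31G(d)//B3LYP-D3(BJ)/def2-SVP in the gas phase. The list closes with a reaction energy of -58.4 kcal/mol in electronic energy between the separate, relaxed molecules of the two sides at ωB97M-V/def2-TZVP//B3LYP-D3(BJ)/def2-SVP in the gas phase.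

How far does each level stand from the geometry's own? Take them in the same order. Set against B3LYP-D3(BJ)/def2-SVP, B3LYP-D3(BJ)/def2-TZVP//B3LYP-D3(BJ)/def2-SVP raises the barrier, counted from the separated molecules, by 2.6 kcal/mol, both in electronic energy in the gas phase. For the next level, set against B3LYP-D3(BJ)/def2-SVP, M06-2X/6-31G(d)//B3LYP-D3(BJ)/def2-SVP raises the barrier, counted from the separated molecules, by 1.8 kcal/mol, both in electronic energy in the gas phase. And for the last, set against B3LYP-D3(BJ)/def2-SVP, ωB97M-V/def2-TZVP//B3LYP-D3(BJ)/def2-SVP raises the barrier, counted from the separated molecules, by 4.5 kcal/mol, both in electronic energy in the gas phase.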